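`[CH:1]1=[CH:5][CH2:3][S:8][CH:4]=[CH:6]1>>[CH:1](/[CH:5]=[CH2:3])=[CH:6]/[CH:4]=[S:8]`

`FC(F)(F)c1cccc([C:1]2=[CH:5][CH2:3][S:8][CH:4]=[CH:6]2)c1>>FC(F)(F)c1cccc(/[C:1]([CH:5]=[CH2:3])=[CH:6]/[CH:4]=[S:8])c1`

The pair shown is made of two reactions of a single class: from left to right as drawn, a six-electron ring opening of a 2H-thiopyran, in which the bond from sulfur to the saturated ring carbon breaks, to an open-chain thiocarbonyl compound with a cis middle double bond each time.

The single change between the two structures stands on C1: the hydrogen member carries a hydrogen atom there, and the 3-(trifluoromethyl)phenyl member carries a 3-(trifluoromethyl)phenyl group. The left-hand side of each reaction is a six-membered ring running C1, C5, C3, S8, C4, C6 and back to C1, with one sulfur atom and five carbon atoms; C3 is its methylene carbon, and C5-C1 and C6-C4 are its double bonds. The right-hand side of each reaction is an open chain in the order C3, C5, C1, C6, C4, S8, with a methylene end at C3 and a thiocarbonyl end at S8.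

The bond changes are the same in both members. S8-C3 breaks, and the ring is gone. S8-C4 rises to a double bond, as do C3-C5 and C1-C6. C5-C1 drops to a single bond, and C6-C4 drops to a single bond.

C1 is the atom shared by C5-C1 and C1-C6, so the changed group sits directly on an atom whose bonds change, on the left-hand side and the right-hand side alike. In the 3-(trifluoromethyl)phenyl member, the phenyl ring is bonded to C1 through one ring carbon. The trifluoromethyl group stands further off, at the meta position of that phenyl ring.

One definition serves both members: right-hand side less left-hand side, taken between the reactant and the product, each at its lowest located minimum; what is compared throughout is the electronic reaction energy at B3LYP-D3(BJ)/def2-SVP; a difference of 1.0 kcal/mol or less is too close to call; above that, the lower reaction energy is the more negative or less positive one; the same structures, those optimised in the gas phase, are used in both media.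

In the gas phase, 12.9 kcal/mol is computed as the reaction energy of the hydrogen member, 14.8 kcal/mol as that of the 3-(trifluoromethyl)phenyl member; the difference comes to 1.9 kcal/mol, and the lower value belongs to the hydrogen member.

The hydrogen member has a reaction energy of 11.4 kcal/mol in a conductor-like polarizable continuum model of acetonitrile, the 3-(trifluoromethyl)phenyl member one of 13.5 kcal/mol; the hydrogen member's reaction energy is the lower of the two, by 2.1 kcal/mol.

The difference, the 3-(trifluoromethyl)phenyl member's reaction energy less the hydrogen member's, is what a formal exchange would cost or give: the 3-(trifluoromethyl)phenyl member's reaction forwards together with the hydrogen member's backwards.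

Between the gas phase and the conductor-like model of acetonitrile the shifts in reaction energy are -1.5 kcal/mol for the hydrogen member, -1.3 kcal/mol for the 3-(trifluoromethyl)phenyl member; the difference was +1.9 kcal/mol and becomes +2.1 kcal/mol: a change of 0.2 kcal/mol.

Within the class (222 counted pairs from 205 reactions), the median sizes are 1.5 kcal/mol for the shift of a reaction energy and 0.6 kcal/mol for the change of a difference; in eight pairs out of ten the change stays at 1.3 kcal/mol or less; of 181 pairs with a lower member in the gas phase, that member is still the lower in the conductor-like model of acetonitrile in 173, the other one in none, and the call is too close in 8; this pair is part of that count.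

If the pair is a new one of this class, estimate the difference in the conductor-like model of acetonitrile by the one in the gas phase; eight times out of ten the two lie within 1.3 kcal/mol; in 173 of the 181 ranked pairs the lower member stays the same; the 0.6 kcal/mol of a difference compares with 1.5 kcal/mol for a reaction energy on its own: at least double; what is measured is the change of medium, not the error of the continuum model.

This pair's own difference changes by 0.2 kcal/mol between the two settings, within the rule's 1.3 kcal/mol; in the gas phase as in the conductor-like model of acetonitrile, the lower reaction energy belongs to the hydrogen member.

How often such an estimate holds was counted on some computed cases of the class; for further cases it may hold less often.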